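`[N:8]([C@@H:4]1[CH2:2][CH2:3][C@H:6]([NH:5]c2c3ccc(Cl)cc3ncc2)[CH2:1][CH2:7]1)(CC)CC`

The part that moves is the carbon ring C4-C2-C3-C6-C1-C7 of this molecule: `[N:8]([C@@H:4]1[CH2:2][CH2:3][C@H:6]([NH:5]c2c3ccc(Cl)cc3ncc2)[CH2:1][CH2:7]1)(CC)CC` The motion is a cyclohexane ring passing out of its chair. In that ring C2, C3, C1 and C7 are methylene carbons, while C4 and C6, facing each other across it, each carry one nitrogen. N8 on C4 is a diethylamino nitrogen, and N5 on C6 is a secondary nitrogen bonded to a chlorine-bearing quinoline. N8 on C4 is equatorial and N5 on C6 is axial in the starting chair. The path starts from this chair, which need not be the lower one. OrbMol v2 (a neural network potential) produced the coordinates and energies.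

The forecaster began from the placement of the nitrogens on opposite ring carbons and read the pair as cis. The axial arylamino nitrogen was judged to cost only a little, for the atom at the ring is small and the quinoline points outward, away from the ring. Leaving the chair was taken to demand the familiar eclipsing of ring bonds, and part of the axial strain was thought to ease on the way up, which placed the barrier slightly below that of the parent ring. For the end point, the forecaster reasoned that a cis pair across the ring could both relax into pseudo-equatorial-like positions in the twist form, removing the axial penalty. The hydrogen on N5 was also pictured leaning across the ring towards the basic lone pair on N8, a gas-phase stabilisation limited by the ethyl groups and by ring strain. The forecast therefore settled on an end value somewhat under the parent figure.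

The potential approximates ωB97M-V/def2-TZVPD. A chair stands at the start and a boat-like form at the end. The total pucker of the ring reads 0.57 Å in the transition state, against 0.57 Å in the chair and 0.68 Å in the boat-like form. Barriers count from the first minimum, as gas-phase electronic energy. The step crosses a 9.6 kcal/mol barrier. The path was followed from one initial conformer. The step ends 7.6 kcal/mol above its start, which leaves a return barrier of 2.0 kcal/mol.

Each forecast value can now be set beside the calculation. For the barrier the forecast stood at 9.5 kcal/mol, 0.1 kcal/mol too low. The guess for the end minus the start, 3.5 kcal/mol, proved 4.1 kcal/mol too low. This is the first leg of a ring inversion; the way on to the other chair was not computed.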